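A: On seeing the structures, the forecaster thought of a shift of a carbon group from carbon to oxygen. The reactant is `[H]/N=[C:8](/C)[CH:5](C)[C:7](C)=[O:6]` and the product is `[H]/N=[C:8](/C)[O:6]/[C:7](C)=[CH:5]\C`.

B: What do the drawings themselves say?

A: In the reactant C8 is bonded to C5, and C7 is doubly bonded to O6. In the product C8 is bonded to O6. C5-C8 breaks and C8-O6 forms. C7-O6 drops to a single bond and C5-C7 rises to a double bond. The four reacting atoms make a ring of four.

B: And how did the reasoning go toward a barrier?

A: The forecaster reasoned that a ring of four atoms would give poor overlap. It reasoned that C8 would have to bridge C5 and O6 at once. The forecaster thought that the only help would come from the lone pair on the imine nitrogen, which should steady positive character on C8. It expected a costly shift that this help would soften.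

B: What about the look of the transition state?

A: The forecaster judged that the product should be somewhat less stable than the reactant. It reasoned that the four-centre geometry would keep the transition state central. It expected C5-C8 to be stretched, and it expected C8-O6 to be a little shorter than that.

B: Now the calculated geometry. Where does it come from?

A: The saddle point and the energies, at B3LYP-D3/TZVP, come from the RGD1 data set, which assigned the saddle point to this reaction with a trained classifier and reports no path followed from it at a DFT level; ours, on the data set's geometries, are the bond orders and charges, at B3LYP-D3(BJ)/def2-SVP. On the energies to come: barriers are counted from the reactant as the data set optimised it on its own; unless something else is named they are given in electronic energy, in the gas phase, at B3LYP-D3/TZVP. At the saddle point the calculation gives lengths of 2.10 Å for C8-O6 and 2.53 Å for C5-C8 at the transition state.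

B: How far has each bond changed there?

A: A word on definitions: bond orders are Wiberg bond orders in the IAO basis and charges are IAO charges, at B3LYP-D3(BJ)/def2-SVP on the data set's geometries. The calculation gives a C8-O6 bond order of 0.22 at the transition state and a C5-C8 bond order of 0.16. On the shares of change: C8-O6 has made 21% of its change in bond order, and C5-C8 has made 84% of its change in bond order. On the two changing bonds: at the transition state, C5-C8 is further along than C8-O6.

B: And the average of the two?

A: On that: the two forming and breaking bonds have made 52% of their change in bond order on average at the transition state.

B: The other two bonds of the ring?

A: For them the calculation gives a C5-C7 bond order of 1.40 and a C7-O6 bond order of 1.23.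

B: Is there charge on the migrating carbon?

A: The calculation finds C8 with a charge of 0.36 e, C5 with a charge of -0.26 e and O6 with a charge of -0.58 e.

B: How high is the barrier?

A: The calculation gives a barrier in electronic energy at B3LYP-D3/TZVP in the gas phase (above the reactant as the data set optimised it on its own) that comes to 71.3 kcal/mol.

B: And the balance between the two sides?

A: The calculation gives a reaction energy of 9.8 kcal/mol in electronic energy at B3LYP-D3/TZVP in the gas phase (between the molecules of the two sides, each as the data set optimised it on its own). For the way back it gives a reverse barrier in electronic energy at B3LYP-D3/TZVP in the gas phase (above the product as the data set optimised it on its own) that comes to 61.4 kcal/mol.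

B: Then item by item. The position of the transition state?

A: On the position: the blind forecast that the transition state would be central holds: this is a central transition state.

B: The forming bond?

A: On C8-O6: the blind forecast of 1.95 Å for C8-O6 at the transition state is 0.15 Å shorter than the calculated value and counts as a hit.

B: The breaking bond?

A: On C5-C8: the forecast of 2.05 Å for C5-C8 is 0.48 Å shorter than the calculated value.

B: And the barrier?

A: On the barrier: the blind forecast of 42.0 kcal/mol for the barrier in electronic energy at B3LYP-D3/TZVP in the gas phase (above the reactant as the data set optimised it on its own) lies 29.3 kcal/mol under the calculated value.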